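At the reactant end of the path, no bond has yet started to change, and every atom of the step still belongs to one molecule. The reaction as drawn is `C[Se@@:9](=[O:8])[CH2:7][CH2:1]c1ccc(C#N)cc1>>C[Se:9][OH:8].N#Cc1ccc([CH:1]=[CH2:7])cc1`. The step drawn here, read from left to right, is a selenoxide syn elimination.

Read from the left, the reactant is a selenoxide. Its selenium atom, Se9, is bonded to three partners: a methyl group, the oxygen O8, drawn with a double bond to selenium, and the methylene carbon C7. Se9 is drawn with a defined configuration. C7 is bonded to C1, another methylene carbon, and C1 is bonded directly to a benzene ring. That ring bears a cyano group para to the chain. So C1 is a benzylic carbon, while C7 is the carbon next to selenium. Each of the two carbons carries two hydrogens, and one of those on C1 is the named H1. Neither carbon bears any further substituent. Read along the bonds as drawn, the named atoms make an open chain, from O8 to Se9, on to C7 and C1, and out to H1.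

Now the changes along that chain. One bond forms: H1-O8 is the new bond, and it joins the hydrogen to the selenoxide oxygen. Two bonds break: H1-C1 is lost at the benzylic carbon, and C7-Se9 breaks between the methylene carbon and selenium. C1-C7, single in the reactant, rises to a double bond, and Se9-O8, drawn double in the reactant, drops to a single bond. The oxygen that receives the hydrogen belongs to the same molecule that gives it up, and no other reagent appears on either side of the arrow.

On the right stand two molecules. One is methaneselenenic acid, in which Se9 keeps its methyl group and O8, and O8 now carries the former H1. Se9 has two partners there, and no configuration is drawn on it. The other is a styrene: C1 carries the benzene ring, C7 is the terminal methylene group of the alkene, and the cyano group remains para to the vinyl group. The ring and the cyano group are drawn alike on both sides, and none of their bonds counts among those that change.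

Energies are electronic, at B3LYP-D3(BJ)/def2-SVP in the gas phase, counted from the minimum at the reactant end of the path; how far a bond has come means the share made of its change in Wiberg bond order between the path's two ends. The barrier comes to 17.3 kcal/mol, the reaction energy to -6.2 kcal/mol. The saddle point has H1-O8 at 1.28 Å (bond order 0.42), H1-C1 at 1.35 Å (bond order 0.46) and C7-Se9 at 2.34 Å (bond order 0.56). 45%: so far, on the mean, the three forming and breaking bonds have come at the saddle point; over 35 steps of the class, computed alike, the median is 46%, and the middle eight tenths run from 44% to 48%: this step lies at the lower edge of that span, within a point of its end. Up to a reaction energy of -6.7 kcal/mol, their median, these steps make up the more downhill half, with saddle points at a median of 46%; the other half at 47%: within a point of each other: in this class the two halves do not part; this step is of the less downhill half. Its class beside two others computed alike, in the order of their median reaction energies; each gives that median and the median of how far the bonds have come at the saddle points: 279 steps of the kind a 1,3-dipolar cycloaddition of a nitrile imine to an alkene: -56.1 kcal/mol, 23%; this step's own class, 35 steps: -6.7 kcal/mol, 46%; 485 steps of the kind a cheletropic loss of sulfur dioxide from a 3-sulfolene to a diene: +1.0 kcal/mol, 54%. Within 2 points of the median of this step's class: there lie eight of ten or more of its steps, and so much a next step of the class has to allow for. At the more reliable ωB97M-V/def2-TZVP the median reaction energy for the cheletropic loss of sulfur dioxide from a 3-sulfolene to a diene would be about +14 kcal/mol in place of +1.0 kcal/mol.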